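The forecaster's first thought on seeing the structures was that the carbonyl carbon of the fluorinated ketone should be very short of electrons. The step in question is `FC(F)[CH2:7][OH:6].FC(F)[C:1](C(F)(F)F)=[O:8]>>FC(F)[CH:7]=[O:6].FC(F)[C@@H:1](C(F)(F)F)[OH:8]`. The step drawn here, read from left to right, is an uncatalysed transfer of two hydrogens from an alcohol to a carbonyl group. Partner A is `[OH:6][CH2:7]C(F)F`, which bears H7, O6, C7 and H6, and partner B is `[O:8]=[C:1](C(F)F)C(F)(F)F`, which bears C1 and O8.

Start with what the drawing shows. C1 carries O8, a trifluoromethyl group and a difluoromethyl group. C7 carries O6, H7 and a difluoromethyl group of its own. H7 has to go from C7 to C1 and H6 from O6 to O8, so H7-C1 and H6-O8 form while H7-C7 and O6-H6 break. C7-O6 rises to a double bond and C1-O8 drops to a single bond.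

The forecaster reasoned that the fluorinated groups on C1 should make it a very willing hydride acceptor. It reasoned that the difluoromethyl group next to C7 should make partner A a poor hydride donor. The forecaster judged that the activated acceptor should outweigh the poor donor. It reasoned that a metal-free double transfer should still demand distortion of both fragments. The forecaster inferred a figure for the barrier from that balance.

Since the acceptor should be so electrophilic, the forecaster expected the proton to lag a little. It expected H6 to stay somewhat closer to O6 than to O8, and it expected both distances to be clearly stretched. The forecaster judged that turning a ketone into an alcohol and an alcohol into an aldehyde should be close to thermoneutral. It concluded that the transition state should sit midway between the two sides.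

Now for the calculation. What follows is electronic energy at ωB97M-V/def2-TZVP on geometries from B3LYP-D3(BJ)/def2-SVP in the gas phase, with each barrier counted from the separated molecules, wherever nothing else is named. How high is the climb? On the geometries optimised at B3LYP-D3(BJ)/def2-SVP, the saddle point's and those of the minima on both sides, the barrier in electronic energy above the separated molecules in the gas phase comes to 16.4 kcal/mol at B3LYP-D3(BJ)/def2-SVP, 26.4 kcal/mol at M06-2X/6-311+G(d,p), 21.5 kcal/mol at PBE0-D3(BJ)/def2-TZVP, 20.2 kcal/mol at ωB97X-D/def2-SVP and 27.5 kcal/mol at ωB97M-V/def2-TZVP. The blind forecast of 36.0 kcal/mol for the barrier in electronic energy above the separated molecules at ωB97M-V/def2-TZVP//B3LYP-D3(BJ)/def2-SVP in the gas phase turned out 8.5 kcal/mol too high. Between the two sides of the equation, the calculation gives a -4.0 kcal/mol reaction energy at ωB97M-V/def2-TZVP//B3LYP-D3(BJ)/def2-SVP in the gas phase, in electronic energy, between the separate, relaxed molecules of the two sides. At this level, the step is more downhill than the forecaster's guess of close to thermoneutral.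

Next, the saddle point itself. The optimised structure has a single imaginary frequency of 1423i cm-1, and the path has a single stage. On the orbitals of the two partners, the gap from the HOMO of partner B to the LUMO of partner A at B3LYP-D3(BJ)/def2-SVP, 9.9 eV, is larger than the gap from the HOMO of partner A to the LUMO of partner B at B3LYP-D3(BJ)/def2-SVP, 5.3 eV.

Turn to the atoms, beginning with the hydrogen on oxygen. The O6-H6 bond goes from an O6-H6 distance of 0.97 Å at the reactant end of the path to an O6-H6 distance of 1.15 Å at the transition state. The forecast of 1.15 Å for O6-H6 turned out exactly right, which counts as a hit. Read from the product side, the H6-O8 bond goes from an H6-O8 distance of 0.97 Å at the product end of the path to an H6-O8 distance of 1.23 Å at the transition state. The forecast of 1.25 Å for H6-O8 turned out 0.02 Å too long, which counts as a hit.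

The hydrogen moving between the carbons comes next. Its bond to C7 goes from an H7-C7 distance of 1.11 Å at the reactant end of the path to an H7-C7 distance of 1.35 Å at the transition state. Read from the product side, its bond to C1 goes from an H7-C1 distance of 1.10 Å at the product end of the path to an H7-C1 distance of 1.34 Å at the transition state.

Lengths are one measure, and bond orders are another. The bond orders are of Wiberg's kind, in the IAO basis and the charges are IAO charges, at B3LYP-D3(BJ)/def2-SVP. For the bonds that break, the bond order of H7-C7 at the transition state, 0.45, and that of O6-H6, 0.47, are about the same. For the bonds that form, the bond order of H6-O8 at the transition state, 0.39, is smaller than that of H7-C1, 0.46. The carbon-oxygen framework shows a bond order of 1.33 for C7-O6 at the transition state and a bond order of 1.34 for C1-O8.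

How far has each bond come? On the carbon side, H7-C7 stands at 52% of its change in bond order, and H7-C1 stands at 51% of its change in bond order. On the oxygen side, O6-H6 stands at 46% of its change in bond order, and H6-O8 stands at 47% of its change in bond order. On average the four forming and breaking bonds stand at 49% of their change in bond order. The blind forecast that the transition state would be central holds: the transition state is central.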